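On the left of `CCC[C@@:4]1([C:2](C)=O)[CH:7]=[CH:6][CH:8]=[CH:9]1>>CCC[C:4]1=[CH:9][CH:8]=[CH:6][C@H:7]1[C:2](C)=O`, ring carbon C4 carries a propyl chain and an acetyl group, the acetyl tied on through its carbonyl carbon C2. The ring has five carbons: C4, C7, C6, C8 and C9. The neighbours of C4 are C7 and C9, each with one hydrogen, and each sits in a ring double bond, C7 to C6 and C9 to C8. On the right the acetyl group sits on C7, which keeps its hydrogen, and the propyl chain stays on C4. So C2-C7 forms and C2-C4 breaks. C4-C9 and C6-C8 rise to double bonds, while C7-C6 and C8-C9 drop to single bonds.

As drawn, from left to right, this step is a [1,5]-sigmatropic shift of an acyl group around a cyclopentadiene ring.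

Two plain questions come out of the drawing: how high is the climb, and which side lies lower? The forecaster reasoned that an acetyl group should migrate well. It expected the moving carbon to interact with the diene through both its sigma bonds and its carbonyl pi system. The forecaster expected a barrier below that of an alkyl shift.

The forecaster reasoned that a propyl group on a ring double bond should make the product a little more stable. It thought that clearing one of the two groups off C4 would help in the same direction. It expected only a small effect, since the ketone would stay out of conjugation with the diene in both isomers. The forecaster expected a mildly downhill step.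

For the energies that come next, unless something else is named, an energy here is an electronic energy at ωB97M-V/def2-TZVP on geometries from B3LYP-D3(BJ)/def2-SVP in the gas phase, and a barrier is counted from the reactant at its lowest located minimum. The calculation finds a 21.6 kcal/mol barrier in electronic energy above the reactant at its lowest located minimum at ωB97M-V/def2-TZVP//B3LYP-D3(BJ)/def2-SVP in the gas phase. The blind forecast of 19.0 kcal/mol for the barrier in electronic energy above the reactant at its lowest located minimum at ωB97M-V/def2-TZVP//B3LYP-D3(BJ)/def2-SVP in the gas phase was 2.6 kcal/mol too low.

A second starting point lies on the path itself, and there the climb comes out as a 19.7 kcal/mol barrier in electronic energy above the minimum at the reactant end of the path at ωB97M-V/def2-TZVP//B3LYP-D3(BJ)/def2-SVP in the gas phase.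

Next, the method itself: the barrier in electronic energy above the reactant at its lowest located minimum in the gas phase, always with the saddle point and the minima on both sides as optimised at B3LYP-D3(BJ)/def2-SVP, comes to 18.8 kcal/mol at B3LYP-D3(BJ)/def2-SVP, 19.2 kcal/mol at B3LYP-D3(BJ)/def2-TZVP, 20.9 kcal/mol at ωB97X-D/def2-TZVP and 21.6 kcal/mol at ωB97M-V/def2-TZVP. Set against the method that made the geometries, going from B3LYP-D3(BJ)/def2-SVP to B3LYP-D3(BJ)/def2-TZVP//B3LYP-D3(BJ)/def2-SVP, in electronic energy in the gas phase, moves the barrier, counted from the reactant at its lowest located minimum, by 0.4 kcal/mol, which counts as about the same. On the same footing, going from B3LYP-D3(BJ)/def2-SVP to ωB97X-D/def2-TZVP//B3LYP-D3(BJ)/def2-SVP, in electronic energy in the gas phase, raises the barrier, counted from the reactant at its lowest located minimum, by 2.2 kcal/mol.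

That leaves where the step leads. The path has a reaction energy of -4.7 kcal/mol in electronic energy between the minima at the two ends of the path at ωB97M-V/def2-TZVP//B3LYP-D3(BJ)/def2-SVP in the gas phase. It also has a reaction energy of -4.9 kcal/mol in electronic energy between the minima at the two ends of the path at B3LYP-D3(BJ)/def2-SVP in the gas phase. The two isomers show a reaction energy of -2.8 kcal/mol in electronic energy between the separate, relaxed molecules of the two sides at ωB97M-V/def2-TZVP//B3LYP-D3(BJ)/def2-SVP in the gas phase. The blind forecast of -2.5 kcal/mol for the reaction energy in electronic energy between the separate, relaxed molecules of the two sides at ωB97M-V/def2-TZVP//B3LYP-D3(BJ)/def2-SVP in the gas phase was 0.3 kcal/mol too high, which counts as a hit.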